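A: Take the step as drawn: `C1C(C([C@@H]([CH:4]=[CH2:6])c2cc(O)c(cc2)OC)=C[C@](CC(=O)C)(O)C=1OC)=O.Fc1ccc([C:7]#[N+:9][O-:2])cc1>>C(=O)(C)C[C@]1(O)C=C([C@@H]([C@H:4]2[O:2][N:9]=[C:7]([CH2:6]2)c2ccc(F)cc2)c2ccc(OC)c(O)c2)C(=O)C=C1OC`. In the substrate, C4 and C6 form the alkene. C6 is a terminal methylene with two hydrogens, and C4 bears one hydrogen. The neighbour of C4 is a saturated carbon that carries a hydrogen, a phenyl ring with hydroxy and methoxy groups, and a ring carbon next to a ketone.

B: And the other partner?

A: In the fluorophenyl nitrile oxide, C7 bears the fluorophenyl ring, N9 stands between C7 and O2, and O2 carries the formal negative charge.

B: What kind of step is this?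

A: The reaction is a cycloaddition of a nitrile oxide to a terminal alkene.

B: Then which bonds change?

A: Two bonds form, C6-C7 and C4-O2. C6-C4 drops to a single bond, and C7-N9 drops to a double bond. The product carries a five-membered ring of three carbons, one nitrogen and one oxygen.

B: That leaves the questions I care about. How far has each new bond come at the transition state? Which partner gives electrons? How high is the barrier? Both energies and geometries were taken from the neural network potential OrbMol v2. The potential was built to copy ωB97M-V with def2-TZVPD. A small network trained on like steps at the potential's target DFT level corrected geometries and energies alike.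

A: Begin with the geometry. The optimised structure has 2.15 Å for C6-C7 and 2.27 Å for C4-O2 at the saddle. Against these stand C6-C7 measuring 1.50 Å at the path's end and C4-O2 measuring 1.44 Å at the product end of the path.

B: What do the bond orders say?

A: For these, Wiberg bond orders and charges were computed with GFN2-xTB. The two new bonds show a bond order of 0.28 for C6-C7 at the saddle point and a bond order of 0.20 for C4-O2. The bonds within the partners carry a bond order of 1.67 for C6-C4, a bond order of 2.07 for C7-N9 and a bond order of 1.37 for N9-O2.

B: And the electrons? Which way does charge go?

A: In the calculation, the substrate has given up electron density at the transition state, while the fluorophenyl nitrile oxide has taken up electron density at the saddle point.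

B: Now the height of the barrier.

A: For the energies, the zero is the separated molecules, with gas-phase electronic energy. For this step the calculation yields a 12.5 kcal/mol barrier. The barrier is that of a single initial conformer.

B: And what of the product side?

A: The step comes out with a reaction energy of -51.2 kcal/mol, between the separate, relaxed molecules of the two sides.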